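The forecaster thought of the driving force before anything else. The step as drawn is `CCOC(=O)[C@H]1[C@H](C)[C@@H:4]2[N:1]=[N:5][C@@:3]1(C)[N:2]=[N:9]2>>CCOC(=O)[C@H]1[C@H](C)[CH:4]=[N:1][N:5]=[C:3]1C.[N:9]#[N:2]`. The step drawn here, read from left to right, is a retro-Diels-Alder loss of dinitrogen from the bicyclic adduct of an azine and an alkene.

On the left stands a cage with C3 and C4 as its two bridgeheads. Three bridges join them: the nitrogen pair N1 and N5, the nitrogen pair N2 and N9, and two ring carbons. C3 carries a methyl group and is bonded to the ring carbon with the ester group. C4 carries a hydrogen and is bonded to the ring carbon with the second methyl group. Going to the right, C3-N2 and N9-C4 break, and N2 and N9 leave as a molecule of dinitrogen. C3-N5 and C4-N1 each rise to a double bond, and N1-N5 drops to a single bond. What stays behind is a six-membered ring.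

The forecaster reasoned that a new triple bond and two new double bonds would make the step strongly exothermic. The forecaster inferred that such a step should have an early transition state. The breaking bonds were expected to be only modestly stretched at that point. The two reacting carbons were expected to behave differently. The forecaster judged that the quaternary C3 would tolerate partial radical or cationic character better than C4 would. C3-N2 should therefore be the more extended bond, and N9-C4 should trail it slightly. Both bonds were expected to stay short of full cleavage. The forecaster assumed that the ester and methyl groups would not shift the barrier much. The methyl group on C3 should lower it slightly.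

The calculation locates a saddle point with a single imaginary frequency of 525i cm-1, and the path runs in one stage. Take the bond on C3, with C3-N2 at 1.49 Å at the reactant end of the path and C3-N2 at 1.84 Å at the transition state. The forecast of 2.15 Å for C3-N2 came out 0.31 Å too long. Over on C4 the structures have N9-C4 at 1.47 Å at the reactant end of the path and N9-C4 at 1.78 Å at the transition state. The forecast of 2.05 Å for N9-C4 came out 0.27 Å too long. Side by side, C3-N2 at the transition state, 1.84 Å, is longer than N9-C4, 1.78 Å.

A second measure of the saddle point comes next. The bond orders are of Wiberg's kind, in the IAO basis and the charges are IAO charges, at B3LYP-D3(BJ)/def2-SVP. The two breaking bonds appear there as C3-N2 with a bond order of 0.54 at the transition state and N9-C4 with a bond order of 0.59. The ring bonds show C3-N5 with a bond order of 1.27, C4-N1 with a bond order of 1.27 and N1-N5 with a bond order of 1.54. The leaving nitrogen pair has N2-N9 with a bond order of 2.34. As for progress, C3-N2 stands at 44% of its change in bond order, and N9-C4 stands at 40% of its change in bond order. The blind forecast that the transition state would be early does not hold: the saddle point is central. C3-N2 and N9-C4 are about equally far along at the transition state, and of the stretching of the two breaking bonds in the imaginary mode, C3-N2 makes up 50%.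

That leaves the energy of the step. Here the level is PBE0-D3(BJ)/def2-SVP//B3LYP-D3(BJ)/def2-SVP in the gas phase, energies are told in electronic energy and a barrier is measured from the minimum at the reactant end of the path, save where something else is named. From one end of the path to the other the step comes with a -28.0 kcal/mol reaction energy at PBE0-D3(BJ)/def2-SVP//B3LYP-D3(BJ)/def2-SVP in the gas phase, in electronic energy, between the minima at the two ends of the path. A check on the medium comes next: at B3LYP-D3(BJ)/def2-SVP, in electronic energy, the SMD (solvation model based on density) continuum model of acetonitrile in place of the gas phase moves the barrier, counted from the reactant at its lowest located minimum, by 0.5 kcal/mol: the two values count as about the same. A second check runs the same way: at B3LYP-D3(BJ)/def2-SVP, in electronic energy, the SMD (solvation model based on density) continuum model of toluene in place of the gas phase moves the barrier, counted from the reactant at its lowest located minimum, by 0.3 kcal/mol: the two values count as about the same. For the height of the climb, on the geometries optimised at B3LYP-D3(BJ)/def2-SVP, the saddle point's and those of the minima on both sides, the barrier in electronic energy above the minimum at the reactant end of the path in the gas phase comes to 9.5 kcal/mol at B3LYP-D3(BJ)/def2-SVP, 9.2 kcal/mol at B3LYP/6-31G(d), 11.3 kcal/mol at M06-2X/6-311+G(d,p), 11.9 kcal/mol at M06-2X/6-31G(d) and 12.9 kcal/mol at PBE0-D3(BJ)/def2-SVP. The blind forecast of 13.0 kcal/mol for the barrier in electronic energy above the minimum at the reactant end of the path at PBE0-D3(BJ)/def2-SVP//B3LYP-D3(BJ)/def2-SVP in the gas phase came out 0.1 kcal/mol too high, which counts as a hit. On the same geometries the more reliable ωB97M-V/def2-TZVP gives this step a reaction energy of -38.5 kcal/mol.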